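Which bonds have to be made and broken in the step `COC[C:1][F:2].C1CC1[SiH3:5]>>COC[C@@H:1]([F:2])[SiH2:5]C1CC1`, and what stands at the reacting atoms on each side?

As drawn, from left to right, this step is an insertion of a singlet carbene into the Si-H bond of a hydrosilane.

C1-Si5 and C1-H5 are the new bonds on the product side, and Si5-H5 is lost. On the left stands the carbene `COC[C:1][F:2]`: C1 carries F2 and a methoxymethyl group, and these two are all it is bonded to as drawn. Its partner is the cyclopropylsilane `[SiH3:5]C1CC1`, in which Si5 bears the three-membered ring and three hydrogens, H5 among them. H5 passes from Si5 to C1. On the right stands the one product, `COC[C@@H:1]([F:2])[SiH2:5]C1CC1`, in which C1 bears four different groups: F2, the former H5, the methoxymethyl group and the silyl group at Si5. Si5 there has C1, two hydrogens and the ring as its neighbours. C1 is drawn as a stereocentre with one defined configuration.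

By reaction energy is meant the difference between the separate, relaxed molecules of the two sides; both levels are run on one set of geometries, from B3LYP-D3(BJ)/def2-SVP; the energies are electronic, in the gas phase. From B3LYP-D3(BJ)/def2-SVP to ωB97M-V/def2-TZVP this step's reaction energy goes from -87.4 kcal/mol to -84.1 kcal/mol: a shift of +3.3 kcal/mol. For this class (39 counted steps), the median shift is +2.9 kcal/mol, with eight of ten between +1.6 kcal/mol and +3.8 kcal/mol; this step, one of those counted, lies inside that span. For a further step in this class, the estimate of the reaction energy at ωB97M-V/def2-TZVP is the value at B3LYP-D3(BJ)/def2-SVP plus 2.9 kcal/mol, give or take 1.3 kcal/mol, that span's farthest reach from its median; the margin tells how well the one level can stand in for the other in this class, not how accurate either is. Worked on this step, -87.4 kcal/mol plus 2.9 kcal/mol makes -84.5 kcal/mol; at ωB97M-V/def2-TZVP the calculation gives -84.1 kcal/mol, 0.4 kcal/mol away, inside the margin.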